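Let us start where the forecaster started, with nothing but the two drawings on the board. The forecaster reasoned that a three-atom unit would add across a carbon-carbon double bond and close a five-membered ring in a single event. It thought that the two new bonds need not develop at an equal pace.

We pause here to fix the names: partner A is `[CH:1]#[N+:3][O-:6]`, which bears C1, N3 and O6, and partner B is `[CH2:7]=[C:2](CO)C(=O)OC`, which bears C2 and C7. As drawn, C2 carries the ester group and the hydroxymethyl group, and C7 is a plain methylene end. C1-C7 forms and O6-C2 forms, and that closes the ring of the product `COC(=O)[C@]1(CO)CC=NO1`.

Now the argument on geometry. The forecaster reasoned that the ester group would pull electron density out of the double bond, so that the methylene end should be the more open and more electron-poor terminus. It expected the carbon terminus of the three-atom unit to reach that end readily, and it expected the carbon-carbon contact to be the tighter of the two at the saddle point. The oxygen terminus would have to approach the carbon that bears two substituents, so the forecaster expected that distance to stay noticeably longer.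

On the energy, the forecaster thought that additions of this kind to an alkene bearing an ester group should be fast. It also thought that the small size of the three-atom unit should help, while the second substituent on the alkene carbon should add some cost. Finally, the forecaster argued that making two sigma bonds and a stable ring should release a great deal of energy, so the saddle point should come early, with both new bonds still long.

That is the reasoning; now we turn to the optimised saddle point, where the reacting atoms form a ring of five atoms, with the ester carbonyl group s-cis to the reacting double bond. We look at the carbon-carbon contact, and the structure shows C1-C7 measuring 2.16 Å at the transition state. On that distance, the forecast of 2.15 Å for C1-C7 was 0.01 Å too short, which counts as a hit. The oxygen end is our next question, and here we find O6-C2 measuring 2.54 Å. The forecast of 2.40 Å for O6-C2 was 0.14 Å too short, which counts as a hit. For scale, the finished ring has C1-C7 measuring 1.50 Å at the product end of the path and O6-C2 measuring 1.47 Å.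

How far along is the bonding at this point? A word on definitions: charges are IAO charges and bond orders are Wiberg bond orders in the IAO basis, at B3LYP-D3(BJ)/def2-SVP. In these terms, C1-C7 stands at 30% of its change in bond order at the transition state, and O6-C2 stands at 16% of its change in bond order. We can write the mean next to them on the board: on average the two forming bonds stand at 23% of their change in bond order. As to where the saddle point lies on the path, the blind forecast that the transition state would be early holds: the saddle point is early.

What remains is the height of the climb. Our convention: energies are given in electronic energy at M06-2X/def2-TZVP//B3LYP-D3(BJ)/def2-SVP in the gas phase, unless something else is named, and a barrier is counted from the separated molecules. We can ask what each molecule pays to reach its saddle-point shape, and the answer is that the 15.1 kcal/mol of electronic energy to distort partner A, the 7.0 kcal/mol of electronic energy to distort partner B and the electronic interaction energy of -15.9 kcal/mol between them add up to the barrier of 6.2 kcal/mol in electronic energy above the separated molecules at B3LYP-D3(BJ)/def2-SVP in the gas phase. With the single-point energies the reaction comes out with a reaction energy in electronic energy between the separate, relaxed molecules of the two sides at M06-2X/def2-TZVP//B3LYP-D3(BJ)/def2-SVP in the gas phase that comes to -46.2 kcal/mol. For the climb itself the calculation gives a 13.3 kcal/mol barrier in electronic energy above the separated molecules at M06-2X/def2-TZVP//B3LYP-D3(BJ)/def2-SVP in the gas phase. Set against that number, the blind forecast of 11.0 kcal/mol for the barrier in electronic energy above the separated molecules at M06-2X/def2-TZVP//B3LYP-D3(BJ)/def2-SVP in the gas phase was 2.3 kcal/mol too low.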